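The reactant `[H]/N=C\[CH:6]1[CH:8]=[N:9][N:3]1C` holds a four-membered ring made of N3, C6, C8 and N9. N3 carries a methyl group. C6 is a saturated carbon with one hydrogen, and outside the ring it bears an imine group. C8 is drawn with a double bond to N9, and N9 is joined to N3 by a single bond.

Which bonds must change to reach the open chain `[H]\N=C/[CH:6]=[CH:8]/[N:9]=[N:3]/C`? C6-N3 breaks, and with it the ring is gone. C8-C6 rises to a double bond, C8-N9 drops to a single bond, and N9-N3 rises to a double bond. The imine group on C6 stays as it is drawn and now stands at one end of an unbroken chain of alternating double and single bonds.

What would one expect from these structures alone? The forecaster pictured a four-electron electrocyclic opening, like that of a cyclobutene ring with nitrogen atoms in place of some carbons. It reasoned that such an opening should run as one smooth motion with no intermediate. The forecaster argued that the imine group could overlap with the orbital developing at C6 and should bring the barrier below that of the bare carbon ring. It thought that the lone pair on N3 should make the breaking bond easier to stretch. The forecaster judged that the opening would release much energy, so the transition state should come early.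

Before any value is given, two conventions are needed. For the energies, unless something else is named, an energy here is an electronic energy at B3LYP-D3(BJ)/def2-SVP in the gas phase, and a barrier is counted from the minimum at the reactant end of the path. For the electronic measures, the charges are IAO charges and the bond orders are of Wiberg's kind, in the IAO basis.

Where do the atoms stand at the start of the stretch? The bond to watch is the ring bond between the saturated carbon and the methylated nitrogen: at 4% of the stretch of the path in which the bonds change the electronic energy at B3LYP-D3(BJ)/def2-SVP in the gas phase is 11.2 kcal/mol above the minimum at the reactant end of the path, with C6-N3 at 1.62 Å (bond order 0.91).

How high is the top? The path's own summit amounts to a 23.6 kcal/mol barrier in electronic energy above the minimum at the reactant end of the path at B3LYP-D3(BJ)/def2-SVP in the gas phase. A single-point energy on the same geometries yields a 29.1 kcal/mol barrier in electronic energy above the minimum at the reactant end of the path at ωB97M-V/def2-TZVP//B3LYP-D3(BJ)/def2-SVP in the gas phase. On the height, the blind forecast of 27.0 kcal/mol for the barrier in electronic energy above the minimum at the reactant end of the path at B3LYP-D3(BJ)/def2-SVP in the gas phase lies 3.4 kcal/mol over the calculated value.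

Where on the path is that summit? The transition state lies at 42% of the stretch of the path in which the bonds change. The breaking bond can be set beside it: C6-N3 is half changed at 46% of that stretch. Concerning the position, the blind forecast that the transition state would be early does not hold: judged by how far the bond changes have come, the transition state is central.

What remains of the ring bond at the end of the stretch? There the same two atoms are again the thing to look at: at 100% of the stretch of the path in which the bonds change the electronic energy at B3LYP-D3(BJ)/def2-SVP in the gas phase is 7.3 kcal/mol above the minimum at the reactant end of the path, with C6-N3 at 2.43 Å (bond order 0.13).

Is there any halt between these points? The blind forecast that the path would run in one stage holds: the path has a single stage.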